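Which bonds have to be made and broken in `O=[c:7]1[o:8][c:6](-c2ccc(-c3ccccn3)cc2)[n:2][s:4]1>>O=[C:7]=[O:8].c1ccc(-c2ccc([C:6]#[N+:2][S-:4])cc2)nc1`?

Start with the labels: C6-O8 breaks and S4-C7 breaks, and those two are the bonds that the drawing takes apart. As drawn, from left to right, this step is a loss of carbon dioxide from a 1,3,4-oxathiazol-2-one to a nitrile sulfide.

On the left stands a single molecule, built on a five-membered ring of two carbons, one oxygen, one nitrogen and one sulfur, and that ring carries no formal charge. C7 is the carbonyl carbon: it bears a doubly bonded oxygen outside the ring, and its ring partners are O8 and S4. C6 has O8 and N2 as its ring partners, and it bears an aryl group, a benzene ring substituted at para positions. The position opposite C6 on that benzene ring carries a pyridine ring, joined through the carbon next to the pyridine nitrogen. Neither C6 nor C7 bears a hydrogen.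

On the right stand two molecules. One is carbon dioxide, made of C7, O8 and the former carbonyl oxygen, with C7 doubly bonded to each oxygen. C7-O8 rises to a double bond, and O8 has C7 as its one partner. The other is the nitrile sulfide, an open chain of C6, N2 and S4 on the aryl group. There, C6-N2 is drawn as a triple bond, N2 bears a formal plus charge and S4 a formal minus charge, and S4 has N2 as its one partner. No bond forms between atoms that were apart on the left.

Electronic energies in the gas phase are used throughout; the geometries come from B3LYP-D3(BJ)/def2-SVP and stay the same at both levels; by reaction energy is meant the difference between the separate, relaxed molecules of the two sides. This step's reaction energy is 14.2 kcal/mol at B3LYP-D3(BJ)/def2-SVP and 21.7 kcal/mol at ωB97M-V/def2-TZVP: the reaction energy shifts by +7.5 kcal/mol. Within the class, over 261 counted steps, the shift has its median at +7.5 kcal/mol; +6.1 kcal/mol to +9.0 kcal/mol holds eight of ten; this step is among those counted and lies inside that span. For a further step in this class, add 7.5 kcal/mol to its reaction energy at B3LYP-D3(BJ)/def2-SVP to estimate the one at ωB97M-V/def2-TZVP, with a margin of 1.5 kcal/mol, as far as that span reaches from the median; the margin is on the shift between the two levels alone, not on how accurate either level is. On this step 14.2 kcal/mol plus 7.5 kcal/mol gives 21.7 kcal/mol, which is the value computed at ωB97M-V/def2-TZVP to the tenth.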